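The forecaster thought at once of a plain substitution at a saturated carbon, with sulfur coming in and bromide going out. The drawn reaction is `C1CC[S:6]C1.CO[CH2:9][Br:2]>>CO[CH2:9][S+:6]1CCCC1.[Br-:2]`. In it the S6-C9 bond forms and the C9-Br2 bond breaks, and two neutral molecules end as a sulfonium cation and a bromide ion. C9 is a methylene carbon that carries a methoxy oxygen on one side and Br2 on the other. S6 sits in a five-membered ring of four carbons and one sulfur.

The forecaster reasoned that the oxygen next to the reacting carbon was the decisive feature. Its lone pair was expected to steady positive charge at that carbon while the bromide pulls away. The forecaster argued that the carbon would then need scant help from the incoming sulfur to let its leaving group go. On both partial bonds it reasoned that they should be stretched beyond what an ordinary substitution would show. The forecaster judged the ring sulfur to be a soft and open nucleophile. It thought that the polar medium would steady the charges as they separate. The barrier from the complex was therefore expected to sit on the low side for a substitution that creates charge. The forecaster assumed that bromide must be made as a complete ion, so the saddle point should not come especially soon along the way. The forecaster concluded that making and breaking would be about evenly advanced, and that the transition state should be called central.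

Now to what the calculation has to say, beginning with names: partner A is `C1CC[S:6]C1`, which bears S6, and partner B is `CO[CH2:9][Br:2]`, which bears Br2 and C9. The geometry comes before any energy. In the starting complex the optimised structure has C9-Br2 at 2.07 Å at the reactant end of the path. At the saddle point the same bond appears as C9-Br2 at 2.71 Å at the transition state. For the departing bromide, the forecast of 2.50 Å for C9-Br2 is 0.21 Å shorter than the calculated value. The incoming sulfur is the other side of the matter, and the saddle point shows S6-C9 at 2.75 Å. On that contact: the forecast of 2.40 Å for S6-C9 is 0.35 Å shorter than the calculated value. Once the sulfonium ion is made, the path closes with S6-C9 at 1.91 Å at the product end of the path. The saddle point is identified by a single imaginary frequency of 173i cm-1, a motion in which S6-C9 makes up 55% of the stretching of the two forming and breaking bonds in the imaginary mode.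

The climb is the next question, and a word on conventions belongs here: what follows is electronic energy at ωB97M-V/def2-TZVP on geometries from B3LYP-D3(BJ)/ma-def2-SVP (no p functions on hydrogen) in a conductor-like polarizable continuum model of acetonitrile wherever nothing else is named, with each barrier counted from the complex of the two partners; the geometries were optimised in that medium too. From the complex to the saddle point the computed cost is a 9.3 kcal/mol barrier in electronic energy above the complex of the two partners at ωB97M-V/def2-TZVP//B3LYP-D3(BJ)/ma-def2-SVP (no p functions on hydrogen) in a conductor-like polarizable continuum model of acetonitrile. The blind forecast of 13.0 kcal/mol for the barrier in electronic energy above the complex of the two partners at ωB97M-V/def2-TZVP//B3LYP-D3(BJ)/ma-def2-SVP (no p functions on hydrogen) in a conductor-like polarizable continuum model of acetonitrile lies 3.7 kcal/mol over the calculated value. Across the whole step the calculation finds a reaction energy in electronic energy between the minima at the two ends of the path at ωB97M-V/def2-TZVP//B3LYP-D3(BJ)/ma-def2-SVP (no p functions on hydrogen) in a conductor-like polarizable continuum model of acetonitrile that comes to -7.6 kcal/mol.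

What remains is how far each bond has come when the top is reached. For that purpose the bond orders are of Wiberg's kind, in the IAO basis and the charges are IAO charges, at B3LYP-D3(BJ)/ma-def2-SVP (no p functions on hydrogen). On the sulfur side, S6-C9 stands at 25% of its change in bond order at the transition state. On the bromine side, C9-Br2 stands at 65% of its change in bond order. Breaking thus runs ahead of making, and the two are less evenly advanced than the forecaster expected. Over the pair, the two forming and breaking bonds have made 45% of their change in bond order on average. As to where the saddle point lies along the way, the blind forecast that the transition state would be central holds: the transition state is central.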